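The bonds to be made and broken are read off the labelled reaction `c1cc([C@H:4]([CH3:3])[O:8][CH:9]=[O:1])co1>>c1cc([CH:4]=[CH2:3])co1.[O:8]=[CH:9][OH:1]`. As drawn, from left to right, this step is an ester pyrolysis (syn elimination of an acid from a carboxylic or carbonic ester). One bond forms, H3-O1, and two bonds break, H3-C3 and C4-O8. The reactant `[CH3:3][C@H:4]([O:8][CH:9]=[O:1])c1ccoc1` is a formate ester: C4 carries one hydrogen, the methyl carbon C3, the ester oxygen O8 and a furan ring. That ring has five ring atoms, one of them oxygen. The ring carbon bonded to C4 has no bond to the ring oxygen, and it stands between two ring carbons, one of which is bonded to that oxygen. C3 has three hydrogens, H3 among them, and its sole other neighbour is C4. The hydrogen that moves therefore comes from the methyl group, and C3 and O8 both stand on C4. O8 is bonded to C4 and to the formyl carbon C9, which bears one hydrogen and the carbonyl oxygen O1. C9 bears no carbon group.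

H3 passes from C3 to O1, the carbonyl oxygen of the ester group. C4-O8 breaks, and O8 departs from C4 with the formyl unit. C3-C4 rises to a double bond, which gives the alkene `[CH2:3]=[CH:4]c1ccoc1`; there C4 keeps its hydrogen and its furan ring, and C3 keeps its two remaining hydrogens. The new double bond is attached directly to the furan ring through C4, and the bonds of the ring itself stay as drawn. The stereocentre drawn at C4 in the reactant is absent from the alkene. In the ester group the two oxygens exchange their roles: O8-C9 rises to a double bond, C9-O1 drops to a single bond, and O1 ends up bearing the former H3, which gives formic acid `[O:8]=[CH:9][OH:1]`. One reactant thus gives two products. At the saddle point the reacting atoms H3, C3, C4, O8, C9 and O1 form a ring of six atoms.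

How far a bond has come means the share that it has made of its change in Wiberg bond order between the path's two ends; energies are electronic, at B3LYP-D3(BJ)/def2-SVP, in the gas phase, counted from the minimum at the reactant end of the path. The barrier comes to 40.3 kcal/mol, the reaction energy to +8.7 kcal/mol. The saddle point has H3-O1 at 1.43 Å (bond order 0.28), H3-C3 at 1.25 Å (bond order 0.56) and C4-O8 at 2.22 Å (bond order 0.23). 50%: so far, on the mean, the three forming and breaking bonds have come at the saddle point; over 208 steps of the class, computed alike, the median is 53%, and the middle eight tenths run from 50% to 55%: this step lies at the lower edge of that span, within a point of its end. Cut in two at their median reaction energy, +8.8 kcal/mol, these steps stand so: the less uphill half has its saddle points at a median of 52%, the other half at 53%: within a point of each other: in this class the two halves do not part; this step is of the less uphill half. Beside two other classes computed alike, from the most downhill on, each with its median reaction energy and the median of how far the bonds have come at its saddle points: 104 steps of the kind a 1,5-electrocyclisation of an N-vinyl nitrile imine: -39.9 kcal/mol, 26%; 202 steps of the kind a 1,3-dipolar cycloaddition of an azimine to an alkene: -29.3 kcal/mol, 39%; this step's own class, 208 steps: +8.8 kcal/mol, 53%. In this step's class the bonds have come within 3 points of the class's median in eight of ten or more of the steps: so much to allow for on a next step of the class. At the more reliable ωB97M-V/def2-TZVP the median reaction energy for the 1,5-electrocyclisation of an N-vinyl nitrile imine would be about -51 kcal/mol in place of -39.9 kcal/mol.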